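I write the step down before anything else: `C[N-:1][N+:9]#[C:5]C(F)(F)F.COC[C:6](C)=[CH2:4]>>COC[C@@:6]1(C)[C:5](C(F)(F)F)=[N:9][N:1](C)[CH2:4]1`. C5 carries the trifluoromethyl group. N1 carries a methyl group and the formal negative charge. N9 stands between N1 and C5 and carries the formal positive charge. In the other molecule, C6 bears a methyl group and a methoxymethyl group, and C4 is a bare methylene end.

Which bonds must form? C5-C6 forms, and N1-C4 forms. C6-C4 drops to a single bond. C5-N9 is drawn triple on the left and double on the right. The new ring holds C4, C6, C5, N9 and N1, so it has five atoms. C6 ends up with four carbon neighbours.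

The step drawn here, read from left to right, is a 1,3-dipolar cycloaddition of a nitrile imine to an alkene.

The forecaster reasoned that the trifluoromethyl group on C5 would help the barrier. The forecaster judged that the quaternary centre forming at C6 would hurt it. The forecaster reasoned that two pi bonds would become two sigma bonds. It expected a downhill step from that exchange.

Now I want a number for the climb. I settle the ground rules first. Unless the sentence names something else, read every energy as electronic energy at ωB97M-V/def2-TZVP on geometries from B3LYP-D3(BJ)/def2-SVP in the gas phase and every barrier as measured from the separated molecules.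

I start from the bare saddle point, which stands at a barrier that comes to 8.6 kcal/mol in electronic energy above the separated molecules at ωB97M-V/def2-TZVP//B3LYP-D3(BJ)/def2-SVP in the gas phase. The blind forecast of 13.0 kcal/mol for the barrier in electronic energy above the separated molecules at ωB97M-V/def2-TZVP//B3LYP-D3(BJ)/def2-SVP in the gas phase came out 4.4 kcal/mol too high.

I go through the kinds of energy one at a time. Zero-point energy comes next, giving a barrier that comes to 9.5 kcal/mol in electronic energy with zero-point energy above the separated molecules at ωB97M-V/def2-TZVP//B3LYP-D3(BJ)/def2-SVP in the gas phase. Enthalpy I take after that, and the step shows a barrier that comes to 9.1 kcal/mol in enthalpy above the separated molecules at ωB97M-V/def2-TZVP//B3LYP-D3(BJ)/def2-SVP in the gas phase. Now free energy, where I read a barrier that comes to 23.6 kcal/mol in free energy (harmonic, 1 atm) above the separated molecules at ωB97M-V/def2-TZVP//B3LYP-D3(BJ)/def2-SVP in the gas phase. I note the shift as well: the barrier, counted from the separated molecules, rises by 15.0 kcal/mol when free energy (harmonic, 1 atm) takes the place of electronic energy at B3LYP-D3(BJ)/def2-SVP in the gas phase.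

The soft vibrations need a second look. The treatment after Grimme places each vibration's entropy between that of a harmonic oscillator and that of a free rotor, the softer the vibration the closer to the rotor, and it keeps zero-point energy and enthalpy harmonic. With that treatment I get a barrier that comes to 23.8 kcal/mol in free energy (low modes after Grimme, 1 atm) above the separated molecules at ωB97M-V/def2-TZVP//B3LYP-D3(BJ)/def2-SVP in the gas phase. Changing the standard state, I read a barrier that comes to 21.7 kcal/mol in free energy (harmonic, 1 M) above the separated molecules at ωB97M-V/def2-TZVP//B3LYP-D3(BJ)/def2-SVP in the gas phase and a barrier that comes to 21.9 kcal/mol in free energy (low modes after Grimme, 1 M) above the separated molecules at ωB97M-V/def2-TZVP//B3LYP-D3(BJ)/def2-SVP in the gas phase.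

Next I keep the geometries and change the method. One set of structures, the saddle point and the minima on both sides as optimised at B3LYP-D3(BJ)/def2-SVP, gives a barrier in electronic energy above the separated molecules in the gas phase of 3.0 kcal/mol at B3LYP-D3(BJ)/def2-SVP, 7.3 kcal/mol at B3LYP-D3(BJ)/def2-TZVP, 10.4 kcal/mol at M06-2X/def2-TZVP, 6.1 kcal/mol at ωB97X-D/def2-SVP and 8.6 kcal/mol at ωB97M-V/def2-TZVP. I take the shifts in turn. For the first, going from B3LYP-D3(BJ)/def2-SVP to B3LYP-D3(BJ)/def2-TZVP//B3LYP-D3(BJ)/def2-SVP, in electronic energy in the gas phase, raises the barrier, counted from the separated molecules, by 4.3 kcal/mol. For the second, going from B3LYP-D3(BJ)/def2-SVP to M06-2X/def2-TZVP//B3LYP-D3(BJ)/def2-SVP, in electronic energy in the gas phase, raises the barrier, counted from the separated molecules, by 7.4 kcal/mol. For the third, going from B3LYP-D3(BJ)/def2-SVP to ωB97X-D/def2-SVP//B3LYP-D3(BJ)/def2-SVP, in electronic energy in the gas phase, raises the barrier, counted from the separated molecules, by 3.1 kcal/mol.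

Where does the step lead? The blind forecast of -50.0 kcal/mol for the reaction energy in electronic energy between the separate, relaxed molecules of the two sides at ωB97M-V/def2-TZVP//B3LYP-D3(BJ)/def2-SVP in the gas phase came out 24.1 kcal/mol too high. The step ends with a reaction energy that comes to -74.1 kcal/mol in electronic energy between the separate, relaxed molecules of the two sides at ωB97M-V/def2-TZVP//B3LYP-D3(BJ)/def2-SVP in the gas phase. Its path has a reaction energy that comes to -66.8 kcal/mol in electronic energy between the minima at the two ends of the path at ωB97M-V/def2-TZVP//B3LYP-D3(BJ)/def2-SVP in the gas phase. The same path shows a reaction energy that comes to -60.8 kcal/mol in electronic energy between the minima at the two ends of the path at B3LYP-D3(BJ)/def2-SVP in the gas phase.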